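`O=[C:7]1[CH2:9][C@@H:3](c2ccccc2Cl)[O:5]1>>O=[C:7]=[CH2:9].Clc1ccccc1[CH:3]=[O:5]`

`CCC[C@H:3]1[CH2:9][C:7](=O)[O:5]1>>CCC[CH:3]=[O:5].O=[C:7]=[CH2:9]`

Taken from left to right as drawn, the one reaction is a [2+2] cycloreversion of a beta-lactone to a ketene and a carbonyl compound and so is the other.

The two structures differ at one position: C3 carries a 2-chlorophenyl group in the 2-chlorophenyl member and a propyl group in the propyl member. Each left-hand side is a single molecule, a beta-lactone, with a four-membered ring of three carbons and one oxygen. Around that ring the atoms run C3, C9, C7, O5; C7 also carries the carbonyl oxygen outside the ring, and C9 is a methylene carbon. Each right-hand side is two molecules. One is ketene in both members, built from C9, C7 and that carbonyl oxygen. The other is an aldehyde built on C3 and O5, with the varied group on C3. C9-C3 breaks and O5-C7 breaks. C9-C7 rises to a double bond, and C3-O5 rises to a double bond. The varied group sits directly on C3, an atom whose bonds change, on both sides of each reaction. In the 2-chlorophenyl member, a carbon of the benzene ring is joined to C3, and the chlorine stands further off, on the neighbouring ring carbon. In the propyl member, a methylene carbon is joined to C3, and the other two chain carbons stand further off.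

Neither kind of energy has structures of its own: structures and harmonic frequencies are those of B3LYP-D3(BJ)/def2-SVP; the reaction energies compared come from the single level B3LYP-D3(BJ)/def2-SVP, for the gas phase; for both members the reaction energy is taken between the separate, relaxed molecules of the two sides, right-hand side less left-hand side; which member has the lower, that is the more negative, reaction energy is said only for differences above 1.0 kcal/mol; each free energy is that of ideal gases at 1 atm and 298.15 K; both reactions split one molecule into two; the entropy gained with the new free motion enters only the free energy, with a minus sign.

For the reaction energy in electronic energy the calculation returns 29.3 kcal/mol for the 2-chlorophenyl member and 30.9 kcal/mol for the propyl member; the difference comes to 1.6 kcal/mol, and the lower value belongs to the 2-chlorophenyl member.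

In free energy, 12.0 kcal/mol is computed as the reaction energy of the 2-chlorophenyl member, 13.0 kcal/mol as that of the propyl member: too close to call, the difference being 1.0 kcal/mol.

Subtracting the 2-chlorophenyl member's reaction energy from the propyl member's gives the energy of a formal exchange: the propyl member's reaction forwards, the 2-chlorophenyl member's backwards.

The 2-chlorophenyl member's reaction energy shifts by -17.3 kcal/mol between electronic energy and free energy; the propyl member's shifts by -17.9 kcal/mol; the difference between the two changes by 0.6 kcal/mol, from +1.6 kcal/mol to +1.0 kcal/mol.

Within the class (170 counted pairs from 138 reactions), a pair's difference changes by a median of 0.6 kcal/mol, against 17.6 kcal/mol for a reaction energy alone, both as sizes; in eight pairs out of ten the change is 1.1 kcal/mol or less; for the 136 pairs that can be ranked in electronic energy, the ranking in free energy is the same in 124, reversed in none and too close to call in 12; this pair is part of that count.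

For one more pair from the class, the difference in electronic energy is kept as the estimate in free energy, with 1.1 kcal/mol either way covering eight cases out of ten; of the 136 ranked pairs the ranking survives in 124; single reaction energies are shifted at least twice as much, 17.6 kcal/mol against 0.6 kcal/mol in the median; agreement between the two settings is counted; the accuracy of the harmonic treatment is a separate matter.

For this pair the rule is off by 0.6 kcal/mol, a miss within the 1.1 kcal/mol that covers eight pairs in ten; the ranking that can be given in electronic energy, with the 2-chlorophenyl member lower, is too close to call in free energy.

How often such an estimate holds was counted on some computed cases of the class; for further cases it may hold less often.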